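Which bonds have to be made and broken in `C[B:4](C)[C@H:2]1[CH:6]=[CH:8][CH:9]=[C:5]1c1c(F)c(F)c(F)c(F)c1F>>C[B:4](C)[C@@H:6]1[CH:2]=[C:5](c2c(F)c(F)c(F)c(F)c2F)[CH:9]=[CH:8]1`? One bond forms, B4-C6, and one bond breaks, B4-C2. The step drawn here, read from left to right, is a [1,5]-sigmatropic shift of a boryl group around a cyclopentadiene ring.

What is the reactant? It is a cyclopentadiene: a five-membered carbon ring that runs C2, C6, C8, C9, C5 and back to C2. Its two double bonds are C6-C8 and C9-C5, and C2 is the one saturated ring carbon.

What sits at the reacting atoms? C2 bears a hydrogen and the dimethylboryl group, and it is a drawn stereocentre. Boron, B4, is bonded to C2 and to two methyl groups, and both methyl groups stay on it through the step. C6 and C5 are the two ring neighbours of C2. C6 bears a hydrogen. C5 bears the pentafluorophenyl group, a six-membered ring attached through one of its carbons, with a fluorine on each of the other five. C8 and C9 each bear a hydrogen.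

What is new in the product? The saturated ring carbon is now C6, a drawn stereocentre bearing its hydrogen and the dimethylboryl group. C2-C5 rises to a double bond and C8-C9 rises to a double bond, while C6-C8 drops to a single bond and C9-C5 drops to a single bond. C2 keeps its hydrogen and now stands between C6 and C5, which keeps the pentafluorophenyl group.

Both barriers are electronic energies in the gas phase, counted from the reactant at its lowest located minimum, on geometries from B3LYP-D3(BJ)/def2-SVP. This step's barrier is 5.7 kcal/mol at B3LYP/def2-SVP and 6.4 kcal/mol at B3LYP-D3(BJ)/def2-SVP: it moves by +0.7 kcal/mol. Of its class 38 steps are computed alike: for them that move has a median of +0.1 kcal/mol, and eight of ten lie between -0.9 kcal/mol and +0.8 kcal/mol: this step lies inside that span. The class's median move, +0.1 kcal/mol, is small: what counts on a next step of this class computed alike is the allowance: the barrier at B3LYP/def2-SVP with the median added came within 1.0 kcal/mol of the barrier at B3LYP-D3(BJ)/def2-SVP in eight of ten or more of these steps. For this step too the sum came within the allowance: 5.8 kcal/mol, 0.6 kcal/mol from its barrier at B3LYP-D3(BJ)/def2-SVP; without the median added the miss is 0.7 kcal/mol; this step is itself among the 38 steps counted.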